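I start with what is drawn. One reaction is `CC(C)/[CH:3]=[S+:4]/[O-:7].Fc1c(F)c(F)c([CH:9]=[CH2:5])c(F)c1F>>CC(C)[C@H:3]1[S:4][O:7][C@@H:9](c2c(F)c(F)c(F)c(F)c2F)[CH2:5]1`. The other is `CC(C)/[CH:3]=[S+:4]/[O-:7].C1CC1[CH:9]=[CH2:5]>>CC(C)[C@@H:3]1[S:4][O:7][C@H:9](C2CC2)[CH2:5]1`. The dipole is the same in both: C3 carries an isopropyl group and is doubly bonded to S4, S4 carries the positive charge, and O7 carries the negative one. The alkene has a methylene end, C5, and a substituted end, C9.

Two bonds form: C3-C5 and O7-C9. C3-S4 and C5-C9 each drop to a single bond. A ring closes through C3, S4, O7, C9 and C5.

One thing differs. C9 bears a pentafluorophenyl group in one member and a cyclopropyl group in the other. The first is a benzene ring with five fluorines on it, and the second is a ring of three carbons. Either way, the group sits directly on an atom that gains a bond. C5 and all three dipole atoms keep the same neighbours outside the reacting set.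

So I have three questions. What does the swap do to the barrier? Does the bond at C9 respond, or the bond at the methylene end? Where does each reaction finish?

I need energies now. Energies are given in electronic energy at ωB97M-V/def2-TZVP//B3LYP-D3(BJ)/def2-SVP in the gas phase, unless something else is named, and a barrier is counted from the separated molecules. The members are compared by their endo transition states, and the exo ones are left out. I take the barrier next. From the cyclopropyl member to the pentafluorophenyl member the barrier in electronic energy above the separated molecules at ωB97M-V/def2-TZVP//B3LYP-D3(BJ)/def2-SVP in the gas phase goes down by 3.7 kcal/mol, from 20.1 kcal/mol to 16.4 kcal/mol.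

Now I go to the saddle points, one bond at a time. I fix my yardstick here. By bond order is meant the Wiberg bond order in the IAO basis, at B3LYP-D3(BJ)/def2-SVP.

C9 carries the changed group. The bond to ask about now is O7-C9. How long is it, and how far has it come? The two members are about the same in the O7-C9 distance, the share of its change in bond order that C3-C5 has made and the share of its change in bond order that O7-C9 has made, all at the transition state.

Next comes C3-C5, which joins the dipole carbon to the methylene end. How long is that bond in each member? The optimised structures show C3-C5 at 2.11 Å at the transition state of the cyclopropyl member and C3-C5 at 2.08 Å at the transition state of the pentafluorophenyl member.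

Which new bond has come further within each member? I take the cyclopropyl side now. C3-C5 is further along than O7-C9 at the transition state of the cyclopropyl member. I turn to the other member. At the transition state of the pentafluorophenyl member, O7-C9 is less advanced than C3-C5.

Where on the path do these saddle points sit? The transition state is early in both members.

Where does the step end? The reaction energy in electronic energy between the separate, relaxed molecules of the two sides at ωB97M-V/def2-TZVP//B3LYP-D3(BJ)/def2-SVP in the gas phase for the cyclopropyl member, -37.3 kcal/mol, is lower than that for the pentafluorophenyl member, -34.9 kcal/mol.

I take one more look at the two barriers. The barrier in electronic energy above the separated molecules at B3LYP-D3(BJ)/def2-SVP in the gas phase for the cyclopropyl member, 8.1 kcal/mol, is higher than that for the pentafluorophenyl member, 3.8 kcal/mol.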